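`Cl[C:1]#[N+:3][O-:8].O=C1C=C(F)C(=O)[CH:9]=[CH:4]1`

Student: How do I follow this cycloaddition from one end to the other, and what do I look at on the way?

Start with the ring in which everything happens. It has five atoms: C1, N3 and O8 come from `Cl[C:1]#[N+:3][O-:8]`, and C9 and C4 come from `O=C1C=C(F)C(=O)[CH:9]=[CH:4]1`. In the small partner C1 carries the chlorine and is drawn with a triple bond to N3, which has a formal positive charge; O8 sits on N3 with a formal negative charge. In the other partner C9 and C4 are the two hydrogen-bearing carbons of one ring double bond, each next to a carbonyl group. The fluorine stands on the other double bond of that six-membered ring, which keeps its place in the product `O=C1C=C(F)C(=O)[C@@H:9]2[C:1](Cl)=[N:3][O:8][C@H:4]12`.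

Now read off what must happen. C1-C9 forms. O8-C4 forms. C1-N3 drops to a double bond, and C9-C4 drops to a single bond. The product holds a new five-membered ring joined to the old six-membered one along C9-C4.

That leaves the open questions. Where do the atoms stand at the reactant end of the stretch in which the bonds change? Where on that stretch does the transition state lie, and how high is it? Does the path have one stage or several? Where does each new bond reach the midpoint of its change?

Two conventions before any number. On bonding, bond orders are Wiberg bond orders in the IAO basis. On energies, the level is B3LYP-D3(BJ)/def2-SVP in the gas phase and the energies are given in electronic energy, unless something else is named; a barrier is counted from the complex of the two partners.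

Begin at the reactant end and look at the two gaps that are to close, from C1 to C9 and from O8 to C4. The calculation finds that at 1% of the stretch of the path in which the bonds change the electronic energy at B3LYP-D3(BJ)/def2-SVP in the gas phase is 4.4 kcal/mol above the complex of the two partners, with C1-C9 at 2.64 Å (bond order 0.05), O8-C4 at 2.59 Å (0.06).

Next, the top of the path. In terms of position, the transition state lies at 33% of the stretch of the path in which the bonds change, and judged by how far the bond changes have come, the transition state is early. The climb to it comes out as a barrier of 8.9 kcal/mol in electronic energy above the complex of the two partners at B3LYP-D3(BJ)/def2-SVP in the gas phase. On the same geometries, the second level gives a barrier of 11.9 kcal/mol in electronic energy above the complex of the two partners at ωB97M-V/def2-TZVP//B3LYP-D3(BJ)/def2-SVP in the gas phase.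

How many stages are there? In the computed profile the path runs in one stage.

Then follow each new bond by itself and ask where its midpoint lies. For the carbon-carbon bond, C1-C9 reaches half of its change at 50% of the stretch of the path in which the bonds change. For the oxygen-carbon bond, O8-C4 reaches half of its change at 58% of that stretch.

Last, go on toward the product side and look again at the same two distances and their bond orders, and at the energy: at 75% of the stretch of the path in which the bonds change the electronic energy at B3LYP-D3(BJ)/def2-SVP in the gas phase is 11.4 kcal/mol below the complex of the two partners, with C1-C9 at 1.71 Å (bond order 0.81), O8-C4 at 1.91 Å (0.63).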